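Drawn out, the amino member is `[H]/N=[C:8](\C)[CH:5](N)[CH2:4][NH2:2]` and the hydrogen member is `[H]/N=[C:8](\C)[CH2:5][CH2:4][NH2:2]`. In both, C8 carries a methyl group and a doubly bonded nitrogen with one hydrogen, and a two-carbon chain of C5 and C4 links C8 to the primary amine nitrogen N2. The products are an alkene made of C5 and C4 and a fragment in which N2 is bonded to C8. Reading one side against the other, C8-N2 forms, C5-C8 breaks, C4-N2 breaks, and C5-C4 rises to a double bond. The four reacting atoms make a ring of four at the saddle point.

The one change sits directly on a reacting atom. C5 bears an amino group in one member and only hydrogens in the other. The alkene product is `C=CN` in the amino case and `C=C` in the hydrogen case.

The forecaster reasoned that the lone pair of the amino group would feed into the growing double bond between C4 and C5 at the saddle point. It reasoned that this would stabilise the transition state against the reactant, where the group was thought to gain almost nothing on a saturated carbon. The forecaster argued that the same lone pair would weaken the link from C5 to C8 and support whatever charge or radical character might develop on C5. The amino member was expected to need the smaller climb.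

For the energies, the level is B3LYP-D3/TZVP in the gas phase and the energies are given in electronic energy, unless something else is named; a barrier is counted from the reactant as the data set optimised it on its own. The energies are the RGD1 data set's own, at B3LYP-D3/TZVP; the set assigned each saddle point to its reaction with a trained classifier and reports no path followed from any of them at a DFT level; bond orders and charges are ours, at B3LYP-D3(BJ)/def2-SVP on the data set's geometries. On which member has the advantage: the blind forecast that the amino member would have the lower barrier holds: the barrier in electronic energy at B3LYP-D3/TZVP in the gas phase (above the reactant as the data set optimised it on its own) for the hydrogen member, 69.8 kcal/mol, is higher than that for the amino member, 67.1 kcal/mol. The calculation gives the difference directly: the barrier in electronic energy at B3LYP-D3/TZVP in the gas phase (above the reactant as the data set optimised it on its own) of the amino member lies 2.7 kcal/mol below that of the hydrogen member. On the size of that gap: the blind forecast of 3.0 kcal/mol for the gap by which the amino member would lie below the other, both barriers taken in electronic energy at B3LYP-D3/TZVP in the gas phase (above the reactant as the data set optimised it on its own), came out 0.3 kcal/mol too large, which counts as a hit.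

Now the two saddle points, bond by bond. A word on the yardstick: bond orders are Wiberg bond orders in the IAO basis, at B3LYP-D3(BJ)/def2-SVP on the data set's geometries. The bond that forms joins C8 and N2, and both atoms carry the same groups in the two members. For this bond the calculation finds that the two members are about the same in the C8-N2 distance and the share of its change in bond order that C8-N2 has made, all at the transition state.

The amino group stands on C5. The bond to ask about next is C5-C8. In bond order terms, the share of its change in bond order that C5-C8 has made at the transition state of the amino member, 58%, is smaller than that at the transition state of the hydrogen member, 66%.

The other breaking bond, C4-N2, lies one carbon away from the substituent. The calculation finds that C4-N2 at the transition state of the amino member, 1.85 Å, is longer than that bond at the transition state of the hydrogen member, 1.74 Å. On its share of change, the share of its change in bond order that C4-N2 has made at the transition state of the hydrogen member, 38%, is smaller than that at the transition state of the amino member, 47%.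

Within each member the forming bond can be set against a breaking one. For the amino case, at the transition state of the amino member, C8-N2 is further along than C5-C8, and at the transition state of the amino member, C8-N2 is further along than C4-N2. For the hydrogen case, at the transition state of the hydrogen member, C4-N2 is less advanced than C8-N2.

As for the product side, the calculation gives that the reaction energy in electronic energy at B3LYP-D3/TZVP in the gas phase (between the molecules of the two sides, each as the data set optimised it on its own) for the amino member, 5.6 kcal/mol, is lower than that for the hydrogen member, 10.4 kcal/mol.

That leaves the length of C5-C8, where C5-C8 at the transition state of the amino member, 2.04 Å, is shorter than that bond at the transition state of the hydrogen member, 2.17 Å. The forecaster's guess that the amino lone pair would weaken this bond is not borne out at the saddle point. Which C5-C8 distance goes with which barrier?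

In this pair the lower barrier in electronic energy at B3LYP-D3/TZVP in the gas phase goes with the shorter C5-C8 distance at the transition state.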